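`CC(C)c1cc[c:8]([O:6][C:9](C)=[S:4])cc1`

Where between reactant and product does the transition state lie when the ring carbon C8 passes from O6 to S4, and how high is the barrier on the way?

The step as drawn is `CC(C)c1cc[c:8]([O:6][C:9](C)=[S:4])cc1>>CC(C)c1cc[c:8]([S:4][C:9](C)=[O:6])cc1`. As drawn, from left to right, this step is a 1,3 shift of an aryl group from oxygen to sulfur in O-aryl thiono compounds.

Start with the reactant. C9 carries a methyl group, a double bond to S4 and a single bond to O6, and O6 links C9 to the ring carbon C8. The isopropyl group stands on the ring carbon opposite C8. In the product, S4 links C9 to C8, and O6 is the doubly bonded atom on C9. C8-S4 forms and C8-O6 breaks. O6-C9 rises to a double bond and C9-S4 drops to a single bond.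

How long are the two bonds at C8 in the saddle point? The optimised structure has lengths of 2.31 Å for C8-S4 and 1.88 Å for C8-O6 at the transition state. For comparison, C8-O6 starts from a C8-O6 distance of 1.39 Å at the reactant end of the path, and C8-S4 ends at a C8-S4 distance of 1.78 Å at the product end of the path.

Has one of these bonds come further than the other? In what comes next, charges are IAO charges and bond orders are Wiberg bond orders in the IAO basis, at B3LYP-D3(BJ)/def2-SVP. The calculation has C8-S4 with a bond order of 0.53 at the transition state and C8-O6 with a bond order of 0.42. C8-S4 has made 52% of its change in bond order, and C8-O6 has made 56% of its change in bond order. At the transition state, C8-O6 and C8-S4 are about equally far along. The two bonds to C9 show O6-C9 with a bond order of 1.50 at the transition state and C9-S4 with a bond order of 1.37. The transition state is central, and the path has a single stage.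

What happens to the charge on the two atoms that trade places at C8? O6 has a charge of -0.28 e on O6 at the reactant end of the path and a charge of -0.35 e on O6 at the transition state. S4 has a charge of -0.14 e on S4 at the reactant end of the path and a charge of -0.05 e on S4 at the transition state.

How high is this saddle point? Unless something else is named, barriers are counted from the minimum at the reactant end of the path and given in electronic energy, in the gas phase, at ωB97M-V/def2-TZVP//B3LYP-D3(BJ)/def2-SVP. The climb comes out as a 44.7 kcal/mol barrier at ωB97M-V/def2-TZVP//B3LYP-D3(BJ)/def2-SVP in the gas phase, in electronic energy, above the minimum at the reactant end of the path.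

Does a polar continuum shift that barrier? The barrier, counted from the reactant at its lowest located minimum, moves by 0.1 kcal/mol on the way from the gas phase into the SMD (solvation model based on density) continuum model of acetonitrile, at B3LYP-D3(BJ)/def2-SVP, in electronic energy: the two values count as about the same.

Where does the step end? It closes with a reaction energy of -12.1 kcal/mol at ωB97M-V/def2-TZVP//B3LYP-D3(BJ)/def2-SVP in the gas phase, in electronic energy, between the minima at the two ends of the path.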